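`COC[C:5](=[CH2:3])[N-:1][N+:8]#[C:2]c1ccccc1`

Groups at the reacting atoms, read straight off the drawing: a phenyl group on C2, a methoxymethyl group on C5, and two hydrogens on C3: `COC[C:5](=[CH2:3])[N-:1][N+:8]#[C:2]c1ccccc1>>COC[C:5]1=[N:1][N:8]=[C:2](c2ccccc2)[CH2:3]1`. The step drawn here, read from left to right, is a 1,5-electrocyclisation of an N-vinyl nitrile imine.

The reactant is one open-chain molecule, and the reacting atoms are linked in this sequence: C3, C5, N1, N8, C2. C3 is a terminal methylene carbon, double-bonded to C5. C5 carries the methoxymethyl group, whose oxygen stands one carbon away from C5 and bears a methyl group. C5 itself has no hydrogen. N1 is the next atom along: it carries the formal minus charge, holds no hydrogen, and is joined to C5 by a single bond as drawn. N8 carries the formal plus charge, also holds no hydrogen, and has a single bond to N1 and a triple bond to C2. C2 bears the phenyl group directly, so the benzene ring hangs on one end of the chain. The two formal charges sit on neighbouring nitrogens and cancel, so the molecule is neutral overall.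

The ends of the chain are C2 and C3, and these two atoms bond to each other. One bond forms, C2-C3, and nothing breaks. C5-C3 drops to a single bond. N1-C5 rises to a double bond. C2-N8, a triple bond in the reactant, is a double bond in the product. N1-N8 is drawn single on both sides.

The product is a ring of five atoms, closed by the new C2-C3 bond. C3 is now a ring methylene between C2 and C5, holding its two hydrogens. Both formal charges are gone. C2 has the phenyl group and C5 the methoxymethyl group, each on a ring carbon double-bonded to a ring nitrogen.

Both barriers count from the reactant at its lowest located minimum, at B3LYP-D3(BJ)/def2-SVP, with geometries and harmonic frequencies of that level, as an ideal gas at 298.15 K and 1 atm; in this class one molecule passes through the saddle point. A Gibbs free energy of activation adds to the electronic barrier the changes in zero-point energy, thermal enthalpy and, times minus the temperature, entropy. This reaction's barrier: 18.4 kcal/mol in electronic energy, 18.0 kcal/mol in free energy; the correction is -0.4 kcal/mol. Over 99 counted reactions of the class: a median of +0.7 kcal/mol, -0.1 kcal/mol to +1.2 kcal/mol for four in five; here it lies under that range. For a further reaction of the class: its electronic barrier plus 0.7 kcal/mol, margin 0.8 kcal/mol: enough in at least four of five counted reactions. For this reaction the sum is 19.1 kcal/mol, the computed barrier 18.0 kcal/mol: a gap of 1.1 kcal/mol, outside the margin.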